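Two bonds carry this step, `CC(C)(C)OC[CH:1]=[O+:3][BH-:5](C)C>>CC(C)(C)OC[CH2:1][O:3][B:5](C)C`: H5-C1 forms and B5-H5 breaks. As drawn, from left to right, this step is a hydride shift from boron to carbon in the Lewis adduct of a borane and a carbonyl compound. Now read the drawing with me. In the reactant, C1 carries one hydrogen and a double bond to O3, O3 has a positive formal charge, and B5 has a negative one, with two methyl groups, O3 and H5 around it. On the right, the former H5 sits on C1, C1-O3 drops to a single bond, and both formal charges are gone.

So what should you ask? How high is the barrier to moving H5? And when someone quotes "the barrier", which number do they mean? You need a convention before any answer: unless something else is named, an energy here is an electronic energy at ωB97M-V/def2-TZVP on geometries from B3LYP-D3(BJ)/def2-SVP in the gas phase, and a barrier is counted from the reactant at its lowest located minimum.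

On that footing, the hydride shift has a barrier of 11.2 kcal/mol in electronic energy above the reactant at its lowest located minimum at ωB97M-V/def2-TZVP//B3LYP-D3(BJ)/def2-SVP in the gas phase. That is our starting number, the bare electronic energy. Now walk through the kinds of energy one at a time, keeping the same saddle point throughout. Take the zero-point energy next, and the step shows a barrier of 10.5 kcal/mol in electronic energy with zero-point energy above the reactant at its lowest located minimum at ωB97M-V/def2-TZVP//B3LYP-D3(BJ)/def2-SVP in the gas phase. What about enthalpy? There you read a barrier of 10.2 kcal/mol in enthalpy above the reactant at its lowest located minimum at ωB97M-V/def2-TZVP//B3LYP-D3(BJ)/def2-SVP in the gas phase.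

The free energy of activation is the difference in Gibbs free energy between the saddle point and the starting minimum, and it is the quantity that enters the rate constant. For this step, the calculation gives a barrier of 10.7 kcal/mol in free energy (harmonic, 1 atm) above the reactant at its lowest located minimum at ωB97M-V/def2-TZVP//B3LYP-D3(BJ)/def2-SVP in the gas phase. How far does that kind of energy move the count on the geometry method? Going from electronic energy to free energy (harmonic, 1 atm) at B3LYP-D3(BJ)/def2-SVP in the gas phase moves the barrier, counted from the reactant at its lowest located minimum, by 0.5 kcal/mol, which counts as about the same.

Next, take the treatment of the low modes, where you find a barrier of 10.6 kcal/mol in free energy (low modes after Grimme, 1 atm) above the reactant at its lowest located minimum at ωB97M-V/def2-TZVP//B3LYP-D3(BJ)/def2-SVP in the gas phase. And the standard state? With harmonic modes, the step has a barrier of 10.7 kcal/mol in free energy (harmonic, 1 M) above the reactant at its lowest located minimum at ωB97M-V/def2-TZVP//B3LYP-D3(BJ)/def2-SVP in the gas phase. With the low modes treated the other way, it has a barrier of 10.6 kcal/mol in free energy (low modes after Grimme, 1 M) above the reactant at its lowest located minimum at ωB97M-V/def2-TZVP//B3LYP-D3(BJ)/def2-SVP in the gas phase.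

Now, from where do we count? The reactant here is one adduct, `C[BH-](C)[O+]=CCOC(C)(C)C`, and there are two partners to separate in neither picture of it. A barrier can also start from the minimum where the path itself begins. Counted from there, the step has a barrier of 11.0 kcal/mol in electronic energy above the minimum at the reactant end of the path at ωB97M-V/def2-TZVP//B3LYP-D3(BJ)/def2-SVP in the gas phase.

Where does the step lead? It ends at `CB(C)OCCOC(C)(C)C`. The step has a reaction energy of -46.2 kcal/mol in electronic energy between the minima at the two ends of the path at ωB97M-V/def2-TZVP//B3LYP-D3(BJ)/def2-SVP in the gas phase. It also has a reaction energy of -46.2 kcal/mol in electronic energy between the minima at the two ends of the path at B3LYP-D3(BJ)/def2-SVP in the gas phase.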